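The bonds to be made and broken can be read from the reaction as drawn: `O=[C:1]=[CH2:5].CC(C)[C:7](C)=[C:8]=O>>CC(C)[C@:7]1(C)[C:1](=O)[CH2:5][C:8]1=O`. The step drawn here, read from left to right, is a [2+2] cycloaddition of two ketenes to a cyclobutane-1,3-dione. Two bonds must form, C5-C8 and C1-C7, and both run between the two reactant molecules. On the left stand two ketenes. The unsubstituted one has C5 as its methylene end and C1 as its central carbon, which carries the oxygen. The other has C7 as its substituted end and C8 as its central carbon, again with an oxygen on it. Each new bond therefore joins the terminal carbon of one ketene to the central carbon of the other. C5-C1 drops to a single bond, and C7-C8 drops to a single bond, in the same step. Each ketene enters with two cumulated double bonds at its central carbon, and the product has no such unit. C5 bears two hydrogens, and C7 bears a methyl group and an isopropyl group. On the right stands one molecule, a four-membered ring of four carbons. C1 and C8 are its two carbonyl carbons, with C5 between them on one side and C7 on the other. The level is B3LYP-D3(BJ)/def2-SVP in the gas phase, for geometries and harmonic frequencies too; the two reaction energies told here are taken between the separate, relaxed molecules of the two sides, as the product side's energy less the reactant side's; the class is one in which two molecules become one; free energies are for ideal gases at 298.15 K, each species at 1 atm. This step's reaction energy is -29.5 kcal/mol in electronic energy and -12.8 kcal/mol in free energy: a correction of +16.7 kcal/mol. The entropy term alone comes to +13.8 kcal/mol: the product is one molecule where two moved and turned freely, and that motion is now vibration; beside the entropy term stands +2.9 kcal/mol of zero-point energy and thermal enthalpy. Over all 22,021 computed steps in which two molecules become one, whatever their class, none larger than 28 non-hydrogen atoms, +18.1 kcal/mol is the median correction, and from +16.1 kcal/mol to +19.7 kcal/mol lie four in five; for a similar step of a class not counted here: add 18.1 kcal/mol to its electronic reaction energy; margin 2.0 kcal/mol. That count is mostly of cycloadditions, though, and a whole class of any kind can lie outside its margin, often at about 15 kcal/mol. Among 52 counted steps of this class the median correction is +16.6 kcal/mol; +15.8 kcal/mol to +17.3 kcal/mol holds four in five; this step lies inside that range. With the class known, add 16.6 kcal/mol to a further step's electronic reaction energy to get the one in free energy, with a margin of 0.8 kcal/mol (how far that range reaches from its median); both margins are on the correction between the two kinds of energy, neither on the level's own error. Worked on this step, the rule by the count of molecules gives -11.4 kcal/mol; computed: -12.8 kcal/mol; 1.4 kcal/mol apart, inside the count's margin of 2.0 kcal/mol. The class's rule on this step: -29.5 kcal/mol plus 16.6 kcal/mol gives -12.9 kcal/mol, 0.1 kcal/mol from the computed -12.8 kcal/mol, inside the class's margin of 0.8 kcal/mol; here the class's rule comes nearer.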